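Methyl member: `C[c:7]1c(=O)o[cH:8][cH:3][cH:5]1.c1csc([C:9]#[CH:4])c1>>C[C@:7]12C(=O)O[C@H:8]([CH:3]=[CH:5]1)[CH:4]=[C:9]2c1cccs1`

Chloro member: `O=c1o[cH:8][cH:3][cH:5][c:7]1Cl.c1csc([C:9]#[CH:4])c1>>O=C1O[C@@H:8]2[CH:3]=[CH:5][C@@:7]1(Cl)[C:9](c1cccs1)=[CH:4]2`

The two reactions shown share their class: either one, taken from left to right as drawn, is a Diels-Alder reaction of a 2-pyrone with an alkyne.

The one change between the two structures: the group on C7 of the pyrone, a methyl group in the methyl member and a chloro group in the chloro member. Left-hand side, both members: two molecules. One is the pyrone, a ring made up of the ring oxygen, the carbonyl carbon, C7, C5, C3 and C8, with the ring oxygen bonded to C8 and the carbonyl carbon bonded to C7. The other, in both members, is the alkyne, where C9 carries the thiophene ring and C4 carries a hydrogen. Right-hand side: one molecule, a bicycle with C7 and C8 as bridgeheads, joined by three two-atom bridges: the ester unit, C5-C3 and C9-C4. New on the right are C7-C9 and C8-C4, the two bonds that tie the alkyne ends to the ring. No bond breaks. C7-C5 and C3-C8 drop to single bonds, and C5-C3 rises to a double bond. C9-C4 is a triple bond on the left and a double bond on the right. The changed group sits directly on C7 on each side, so it stands on an atom of the new bond C7-C9, and next to C5. On the right, C7 carries the group, the carbonyl carbon, C5 and C9. C8 lies across the ring from it.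

Lower means further towards the negative; at 1.0 kcal/mol or less apart, two reaction energies are too close to call; the same structures, optimised at B3LYP-D3(BJ)/def2-SVP, are used for both kinds of energy, and the harmonic frequencies come from that level; the four reaction energies are computed at B3LYP-D3(BJ)/def2-SVP for the gas phase; right-hand side less left-hand side, taken between the separate, relaxed molecules of the two sides: that is either member's reaction energy; the conditions behind a free energy are an ideal gas at 1 atm for each molecule, and 298.15 K; two molecules end as one in both reactions: translation and rotation are given up for vibration, a loss of entropy that the free energy counts and the electronic energy does not.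

In electronic energy the methyl member shows a reaction energy of -33.5 kcal/mol, the chloro member one of -34.3 kcal/mol: too close to call, the difference being 0.8 kcal/mol.

The reaction energies in free energy are -15.0 kcal/mol (the methyl member) and -16.3 kcal/mol (the chloro member); the chloro member's reaction energy is the lower of the two, by 1.3 kcal/mol.

The chloro member's reaction energy less the methyl member's equals the energy of an exchange on paper, in which the chloro member's reaction runs forwards and the methyl member's backwards.

From electronic energy to free energy, +18.5 kcal/mol is the shift of the methyl member's reaction energy and +18.0 kcal/mol that of the chloro member's; the difference between the two changes by 0.5 kcal/mol, from -0.8 kcal/mol to -1.3 kcal/mol.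

In this class, where 533 pairs of 315 reactions are counted, a pair's difference changes by a median of 0.6 kcal/mol, against 17.9 kcal/mol for a reaction energy alone, both as sizes; in eight pairs out of ten the change is 1.9 kcal/mol or less; for the 414 pairs that can be ranked in electronic energy, the ranking in free energy is the same in 359, reversed in 2 and too close to call in 53; the pairs counted for the class include this pair.

For one more pair from the class, take the difference in free energy to be its value in electronic energy: within 1.9 kcal/mol of that value eight times out of ten; of the 414 ranked pairs the ranking survives in 359; single reaction energies are shifted at least twice as much, 17.9 kcal/mol against 0.6 kcal/mol in the median; whether the harmonic treatment is right in itself, these counts do not say.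

Carried over unchanged, this pair's difference would be off by 0.5 kcal/mol, within the 1.9 kcal/mol allowed; the call is too close in electronic energy; in free energy the lower reaction energy belongs to the chloro member.

How often such an estimate holds was counted on some computed cases of the class; for further cases it may hold less often.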